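Groups first, straight off the drawing `CC(=O)[N-:6][N+:1](C)=[CH2:3].C[CH:2]=[CH2:8]>>CC(=O)[N:6]1[N:1](C)[CH2:3][CH2:8][C@@H:2]1C`: an acetyl group and a formal negative charge sit on N6, a methyl group and a formal positive charge sit on the neighbouring N1, and C3, double-bonded to N1, is a methylene end with two hydrogens. As drawn, from left to right, this step is a 1,3-dipolar cycloaddition of an azomethine imine to an alkene. The dipole is `[CH2:3]=[N+:1](C)[N-:6]C(C)=O`, a neutral molecule whose reacting chain runs C3, N1, N6. The alkene is `[CH2:8]=[CH:2]C`, propene, with C2 double-bonded to C8; C2 bears a methyl group and one hydrogen, and C8 is a methylene end with two hydrogens. The product `CC(=O)[N:6]1[C@@H:2](C)[CH2:8][CH2:3][N:1]1C` is a single molecule with a five-membered ring, running N6, N1, C3, C8, C2 and back to N6. Two bonds form: C3-C8 joins the methylene end of the dipole to the methylene end of the alkene, and N6-C2 joins the acetyl-bearing nitrogen to the methyl-bearing alkene carbon. No bond is gone outright: C3-N1 drops to a single bond, and C8-C2 drops to a single bond. The formal charges on N1 and N6 are absent from the product. C2 is a stereocentre there, drawn with one defined configuration. By reaction energy is meant the difference between the separate, relaxed molecules of the two sides; one set of geometries, optimised at B3LYP-D3(BJ)/def2-SVP, serves both levels; the energies are electronic, in the gas phase. From B3LYP/def2-SVP to B3LYP-D3(BJ)/def2-SVP this step's reaction energy goes from -41.1 kcal/mol to -49.0 kcal/mol; the shift is -7.9 kcal/mol. Within the class, over 238 counted steps, the shift has its median at -8.8 kcal/mol; -10.7 kcal/mol to -7.3 kcal/mol holds eight of ten; this step, one of those counted, lies inside that span. For a further step of this class, the estimate of the reaction energy at B3LYP-D3(BJ)/def2-SVP is the value at B3LYP/def2-SVP less 8.8 kcal/mol, give or take 1.9 kcal/mol, as far as that span reaches from the median; the margin tells how well the one level can stand in for the other in this class, not how accurate either is. On this step: -41.1 kcal/mol less 8.8 kcal/mol gives -49.9 kcal/mol, against -49.0 kcal/mol at B3LYP-D3(BJ)/def2-SVP, a gap of 0.9 kcal/mol, inside the margin.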